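Three drawn bonds change in `C[N+:6](C)([CH2:8][CH3:3])[CH-:9][c:1]1ccccc1F>>[CH2:3]=[CH2:8].C[N:6](C)[CH2:9][c:1]1ccccc1F`: H3-C9 forms, H3-C3 breaks and C8-N6 breaks. The step drawn here, read from left to right, is an alpha',beta elimination of a free ammonium ylide over five centres, the ylide carbon taking the beta hydrogen, giving an alkene and a tertiary amine.

What do the structures show? On the left, N6 carries the formal plus charge and C9 the formal minus charge. N6 also bears two methyl groups and the ethyl chain, with C8 bonded to N6 and H3 bonded to C3. C9 is joined to C1 of the fluorinated benzene ring. The atoms C9, N6, C8, C3 and H3 are linked in a chain, and the hydrogen at its far end passes to the carbon at its near end. C3-C8 rises to a double bond, and N6 ends as the neutral nitrogen of the amine.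

Where were these structures found? The saddle point and the minima on both sides of it were optimised at B3LYP-D3(BJ)/def2-SVP, and each other level here is a single point on those structures. For what comes now, the level is B3LYP-D3(BJ)/def2-SVP in the gas phase and the energies are given in electronic energy, unless something else is named; a barrier is counted from the reactant at its lowest located minimum.

How high is the saddle point at the level of its own optimisation? The calculation finds a barrier of 10.2 kcal/mol in electronic energy above the reactant at its lowest located minimum at B3LYP-D3(BJ)/def2-SVP in the gas phase.

What does the next level give for the same saddle point? Its single point yields a barrier of 11.8 kcal/mol in electronic energy above the reactant at its lowest located minimum at PBE0-D3(BJ)/def2-TZVP//B3LYP-D3(BJ)/def2-SVP in the gas phase.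

And the remaining level? Here the saddle point stands at a barrier of 18.4 kcal/mol in electronic energy above the reactant at its lowest located minimum at ωB97M-V/def2-TZVP//B3LYP-D3(BJ)/def2-SVP in the gas phase.

What lies between the two sides of the arrow? The computed step comes with a reaction energy of -24.8 kcal/mol in electronic energy between the separate, relaxed molecules of the two sides at B3LYP-D3(BJ)/def2-SVP in the gas phase. Next comes a reaction energy of -24.9 kcal/mol in electronic energy between the separate, relaxed molecules of the two sides at PBE0-D3(BJ)/def2-TZVP//B3LYP-D3(BJ)/def2-SVP in the gas phase. The third value is a reaction energy of -28.4 kcal/mol in electronic energy between the separate, relaxed molecules of the two sides at ωB97M-V/def2-TZVP//B3LYP-D3(BJ)/def2-SVP in the gas phase.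

How far does each single-point barrier lie from the barrier at the level of the optimisation? Going from B3LYP-D3(BJ)/def2-SVP to PBE0-D3(BJ)/def2-TZVP//B3LYP-D3(BJ)/def2-SVP, in electronic energy in the gas phase, raises the barrier, counted from the reactant at its lowest located minimum, by 1.6 kcal/mol.

And for the remaining level? Going from B3LYP-D3(BJ)/def2-SVP to ωB97M-V/def2-TZVP//B3LYP-D3(BJ)/def2-SVP, in electronic energy in the gas phase, raises the barrier, counted from the reactant at its lowest located minimum, by 8.2 kcal/mol.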